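The ring of `CCOC(=O)[C:8]1=[C:5](C)[CH2:1][S@@:6](=O)[O:7][CH2:4]1` holds six atoms: C8, C5, C1, S6, O7 and C4. C5 and C8 are the two ends of the ring's carbon-carbon double bond; C5 bears a methyl group and C8 bears an ethyl ester group. C1 is a methylene group joined to C5 and S6, and C4 is a methylene group joined to C8 and O7. S6 is bonded to O7 in the ring and carries one further oxygen outside it. Neither substituent stands on an atom that is bonded to a ring heteroatom: the methyl group is on the carbon next to C1, and the ester group is on the carbon next to C4.

The reaction as drawn is `CCOC(=O)[C:8]1=[C:5](C)[CH2:1][S@@:6](=O)[O:7][CH2:4]1>>CCOC(=O)[C:8]([C:5](C)=[CH2:1])=[CH2:4].O=[S:6]=[O:7]`. Its products are the diene `[CH2:1]=[C:5](C)[C:8](=[CH2:4])C(=O)OCC` and sulfur dioxide `O=[S:6]=[O:7]`. Two bonds break, C1-S6 and C4-O7. C1-C5 and C8-C4 rise to double bonds, C5-C8 drops to a single bond, and O7-S6 gains double-bond character. Nothing in this list separates the two paths: they share the reactant, the products and the bonds that change, and they go by different names, exo and endo. On each path the reacting atoms form a ring of six atoms at the transition state.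

The forecaster pictured the exocyclic oxygen over the developing diene on the endo path. It reasoned that this oxygen would mix with the diene pi system and stabilise that arrangement. The forecaster expected the sulfur lone pair to lie over the diene on the exo path and to be a poorer partner there. The forecaster judged that the methyl and ester groups would not tell the two orientations apart. The forecaster expected that the endo path would have the lower barrier and guessed the gap between the two. The level is ωB97M-V/def2-TZVP//B3LYP-D3(BJ)/def2-SVP in the gas phase, the energies are given in electronic energy and a barrier is counted from the reactant at its lowest located minimum, unless something else is named. The blind forecast that the endo path would have the lower barrier holds: the barrier in electronic energy above the reactant at its lowest located minimum at ωB97M-V/def2-TZVP//B3LYP-D3(BJ)/def2-SVP in the gas phase on the exo path, 25.5 kcal/mol, is higher than that on the endo path, 22.9 kcal/mol. As for the size of the gap, the blind forecast of 1.5 kcal/mol for the gap by which the endo path would lie below the other, both barriers taken in electronic energy above the reactant at its lowest located minimum at ωB97M-V/def2-TZVP//B3LYP-D3(BJ)/def2-SVP in the gas phase, came out 1.1 kcal/mol too small, which counts as a hit.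

In the calculation, the barrier in electronic energy above the reactant at its lowest located minimum at ωB97M-V/def2-TZVP//B3LYP-D3(BJ)/def2-SVP in the gas phase of the endo path lies 2.6 kcal/mol below that of the exo path. The endo path is favoured over the exo path, of the paths computed.

For the bonding at the transition states, the charges are IAO charges and the bond orders are of Wiberg's kind, in the IAO basis, at B3LYP-D3(BJ)/def2-SVP. Along the reaction coordinate, the transition state is central in both paths. The two breaking bonds come next: C1-S6 and C4-O7 are about equally far along at the exo transition state, and C1-S6 and C4-O7 are about equally far along at the endo transition state. The two paths are about the same in the mean share of their change in bond order that the two breaking bonds have made, the charge on C1, the charge on C4, the charge on O7, the charge on S6 and the synchronicity, all at the transition state. For the products, the reaction energy in electronic energy between the separate, relaxed molecules of the two sides at ωB97M-V/def2-TZVP//B3LYP-D3(BJ)/def2-SVP in the gas phase on the exo path, 12.1 kcal/mol, and that on the endo path, 12.1 kcal/mol, are about the same. With the functional and basis set of the geometries, the barrier in electronic energy above the reactant at its lowest located minimum at B3LYP-D3(BJ)/def2-SVP in the gas phase on the exo path, 20.8 kcal/mol, is higher than that on the endo path, 19.1 kcal/mol.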